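Which bonds change in the step `CCC(=O)C[S:6][O:9][CH2:7][C:5]#[CH:3]>>CCC(=O)C[S@:6]([CH:3]=[C:5]=[CH2:7])=[O:9]`, and what sits at the reacting atoms? The bond to make is C3-S6 and the bond to break is C7-O9. As drawn, from left to right, this step is a [2,3]-sigmatropic rearrangement of a propargylic sulfenate to an allenyl sulfoxide.

The reactant is an open chain, with no ring as drawn. S6 has two neighbours: O9 on one side and, on the other, a methylene carbon that carries no label. That methylene carbon is attached to a ketone carbonyl, and the far side of the carbonyl bears an ethyl group. O9 is joined to C7, a second methylene carbon. C7 is attached to C5, and C5 is triple-bonded to C3, the terminal alkyne carbon, which bears one hydrogen. The reacting atoms are therefore S6, O9, C7, C5 and C3, a chain of five whose two ends, S6 and C3, are the atoms of the new bond. At the saddle point these five atoms form a ring. The ketone and the ethyl group lie outside these five atoms and appear unchanged in the product.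

In the product, C3-S6 joins sulfur directly to the terminal carbon, which still bears its one hydrogen. C5-C7 rises to a double bond, and C3-C5, triple in the reactant, is a double bond, so C3, C5 and C7 make up an allene with C7 as its methylene end. O9-S6 rises to a double bond, and O9 is now bound to S6 alone. S6 bears O9, C3 and the ketone chain, and it is drawn with a defined configuration.

Both barriers are electronic energies in the gas phase, counted from the reactant at its lowest located minimum, on geometries from B3LYP-D3(BJ)/def2-SVP. 23.4 kcal/mol at B3LYP/def2-SVP, 22.9 kcal/mol at B3LYP-D3(BJ)/def2-SVP: this step's barrier moves by -0.5 kcal/mol between the two. In its class, 42 steps computed alike, the same change comes to -2.3 kcal/mol in the median and to between -4.0 kcal/mol and -0.5 kcal/mol in eight of ten: this step lies at the upper edge of that span. What to allow for on a next step of this class computed alike: 1.8 kcal/mol around the barrier at B3LYP/def2-SVP with the class's median added, as in eight of ten or more of these steps. This step's own sum, 21.1 kcal/mol, misses its barrier at B3LYP-D3(BJ)/def2-SVP by 1.8 kcal/mol: within the allowance; with nothing added the two barriers lie 0.5 kcal/mol apart; this step is itself among the 42 steps counted.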